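The forecaster could see the reaction as drawn, `C(C)(c1cccc(c1)-n1nnc2c1nc(n[c:9]2[Cl:6])C)=O.n1[n-:5]ccc1>>Cc1nc2c(nnn2-c2cccc(c2)C(C)=O)[c:9](-[n:5]2nccc2)n1.[Cl-:6]`, with the bonds that change, the level and the medium. It could see no number of the calculation.

The substrate holds a six-membered ring with two nitrogens, fused to a five-membered triazole ring that bears an acetylphenyl group. The pyrazolide is a five-membered ring with a formal negative charge. In the substrate C9 bears Cl6 and has a ring nitrogen as a neighbour, and in the pyrazolide N5 carries the negative charge. C9-N5 forms and C9-Cl6 breaks.

What happens here is an attack of an anion on a halogen-bearing aromatic carbon.

How high should the barrier be? The forecaster judged C9 to be very electrophilic. It reasoned that the neighbouring ring nitrogen and the fused triazole would draw charge away from that carbon. The forecaster thought the pyrazolide would be reactive in the gas phase without being extreme, since its charge was spread over two nitrogens and a ring. Chloride was expected to be a good leaving group from such a ring. The forecaster argued that part of the attraction between the two partners would have to be given up to reach the attack geometry. The forecaster inferred its figure for the barrier from these points.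

Where should the two bonds stand at the transition state? The forecaster pictured C9-N5 as partly formed and longer than a finished bond. It expected C9-Cl6 to be stretched only modestly from its length in the reactant; it reasoned that most chloride departure would come later.

What does the calculation say? For everything that follows, numbers mean gas-phase free energy (Grimme's treatment of low modes, 1 atm and 298 K), measured from the partners' complex. The origin of both energies and geometries is the neural network potential OrbMol v2.

How high is the barrier? The calculation returns a barrier that comes to 9.9 kcal/mol. The blind forecast of 6.0 kcal/mol for the barrier came out 3.9 kcal/mol too low. For the step as a whole, the calculation returns a -23.8 kcal/mol reaction energy from one end of the path to the other, with the products together as one complex. Only one starting arrangement and conformer of the partners was followed.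

Then the two bonds at the saddle point. Wiberg bond orders and charges were computed with GFN2-xTB. Here the two bonds stand at a C9-N5 bond order of 0.26 in the transition state and a C9-Cl6 bond order of 0.95.

Next comes the new bond, C9-N5. The computed structure shows C9-N5 measuring 1.39 Å at the product end of the path. Against that stands C9-N5 measuring 2.22 Å at the saddle point. The guess of 1.95 Å for C9-N5 turned out 0.27 Å too short.

For the bond to chlorine there is C9-Cl6 measuring 1.73 Å at the path's reactant end, next to C9-Cl6 measuring 1.74 Å at the transition state. The forecast of 1.85 Å for C9-Cl6 turned out 0.11 Å too long. The potential imitates ωB97M-V in def2-TZVPD. To agree with DFT on similar steps, the energy of the saddle point was lowered by three tenths of a kcal/mol.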